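`COc1cccc(C[CH2:7][C:1](=O)[CH:6]=[N+:5]=[N-:3])c1`

One bond has to be made and two have to be broken: C7-C6 forms, C7-C1 breaks and C6-N5 breaks. The whole step is drawn as `COc1cccc(C[CH2:7][C:1](=O)[CH:6]=[N+:5]=[N-:3])c1>>COc1cccc(C[CH2:7][CH:6]=[C:1]=O)c1.[N:5]#[N:3]`. The reactant `COc1cccc(C[CH2:7][C:1](=O)[CH:6]=[N+:5]=[N-:3])c1` is an open-chain ketone, and its carbonyl carbon C1 has two carbon neighbours. On one side stands C6, which bears one hydrogen and is drawn with a double bond to N5. N5 carries a formal positive charge and is joined to the terminal atom N3, which carries a formal negative charge. On the other side stands C7, a methylene carbon. C7 is joined to a second methylene carbon, which has no label and is attached to a benzene ring. That ring bears a methoxy group meta to the chain. Neither the ring nor the methoxy group is attached directly to C1, C6 or C7.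

In this single step, C7 moves from C1 to its neighbour C6, and N5 and N3 leave as a molecule of dinitrogen, `[N:5]#[N:3]`. C1-C6 rises to a double bond, and N5-N3 becomes a triple bond. The organic product `COc1cccc(C[CH2:7][CH:6]=[C:1]=O)c1` is a ketene with no formal charges. In it, C1 keeps the oxygen and has C6 as its only carbon neighbour. C6 keeps its hydrogen and now carries the chain through C7. The unlabelled methylene carbon remains between C7 and the benzene ring, and the methoxy group remains meta to the chain, so the aromatic end of the molecule is drawn the same in reactant and product.

A card of this reaction's class is counted over 56 reactions that we have computed ourselves, each with a path that joins its two ends; each is, as drawn, a Wolff rearrangement; all of them start from a diazoketone in which a primary carbon shifts (Wolff); this reaction, of which the same holds, is not among them. At ωB97M-V/def2-TZVP//B3LYP-D3(BJ)/def2-SVP in the gas phase, all energies are electronic; a barrier counts from the minimum at the reactant end of the path. The card's barriers have a median of 34.0 kcal/mol, which is the card's estimate for this reaction; eight of ten lie between 33.0 kcal/mol and 36.1 kcal/mol. Tried on its own members, each left out in turn, the median of the others misses the calculated barrier by 1.0 kcal/mol on the mean; 88% of these estimates lie within two kcal/mol. This reaction's barrier from the calculation itself is 32.7 kcal/mol. That lies under the lower end of the span of the card's middle eight tenths. At 1.3 kcal/mol too high, the estimate's miss is about as large as the card's mean error of 1.0 kcal/mol. At the saddle point, C7-C6: between 2.20 Å and 2.24 Å in eight of ten of the card's reactions, 2.22 Å in their median, which is the estimate, 2.23 Å in the calculation, 0.01 Å apart; C7-C1: between 1.59 Å and 1.64 Å in eight of ten of the card's reactions, 1.60 Å in their median, which is the estimate, 1.59 Å in the calculation, 0.01 Å apart; C6-N5: between 2.11 Å and 2.23 Å in eight of ten of the card's reactions, 2.19 Å in their median, which is the estimate, 2.19 Å in the calculation, 0.00 Å apart. By how far its bonds have changed, this is an early transition state.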